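Start with the drawing: `c1ccc([CH:2]=[N+:4]=[N-:3])cc1.CN(C)[C:5]#[N:9]>>CN(C)[C:5]1=[N:9][N:3]=[N:4][C@H:2]1c1ccccc1`. On the left, C2 carries a phenyl group and one hydrogen and is bonded to N4, which bears the formal positive charge; N3, at the end of the chain, bears the formal negative one. In the other molecule, C5 carries a dimethylamino group, and N9 carries no substituent. Two bonds form, C2-C5 and N3-N9. C2-N4 drops to a single bond, and C5-N9 drops from a triple to a double bond. The drawn product holds a ring of five atoms: C2, C5, N9, N3 and N4. C2 keeps its phenyl group and its hydrogen.

As drawn, from left to right, this step is a 1,3-dipolar cycloaddition of a diazo compound to a nitrile.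

What has to be known before this step can be given a height? One saddle point can be quoted as several numbers, all correct. Which kind of energy is meant, and counted from what zero? How far do the numbers spread once those choices change?

A convention has to stand ahead of any value: unless something else is named, an energy here is an electronic energy at ωB97M-V/def2-TZVP on geometries from B3LYP-D3(BJ)/def2-SVP in the gas phase, and a barrier is counted from the separated molecules. The calculation puts the step at a barrier in electronic energy above the separated molecules at ωB97M-V/def2-TZVP//B3LYP-D3(BJ)/def2-SVP in the gas phase that comes to 22.6 kcal/mol.

Is a bare electronic energy enough? Vibrations are still missing from it. Next comes a barrier in electronic energy with zero-point energy above the separated molecules at ωB97M-V/def2-TZVP//B3LYP-D3(BJ)/def2-SVP in the gas phase that comes to 23.9 kcal/mol. What of the thermal terms? Enthalpy is the next test. Going from electronic energy to enthalpy at B3LYP-D3(BJ)/def2-SVP in the gas phase moves the barrier, counted from the separated molecules, by 0.6 kcal/mol, which counts as about the same. The value itself is a barrier in enthalpy above the separated molecules at ωB97M-V/def2-TZVP//B3LYP-D3(BJ)/def2-SVP in the gas phase that comes to 23.2 kcal/mol.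

The free energy of activation is the difference in Gibbs free energy between the saddle point and the starting state, the quantity that enters the rate constant of a step. For this step the calculation reports a barrier in free energy (harmonic, 1 atm) above the separated molecules at ωB97M-V/def2-TZVP//B3LYP-D3(BJ)/def2-SVP in the gas phase that comes to 36.7 kcal/mol. Going from electronic energy to free energy (harmonic, 1 atm) at B3LYP-D3(BJ)/def2-SVP in the gas phase raises the barrier, counted from the separated molecules, by 14.1 kcal/mol.

Can that value be taken as it stands? It rests on two further choices. One is the treatment of the low modes, and with it the step shows a barrier in free energy (low modes after Grimme, 1 atm) above the separated molecules at ωB97M-V/def2-TZVP//B3LYP-D3(BJ)/def2-SVP in the gas phase that comes to 37.7 kcal/mol. The other is the standard state, which brings a barrier in free energy (harmonic, 1 M) above the separated molecules at ωB97M-V/def2-TZVP//B3LYP-D3(BJ)/def2-SVP in the gas phase that comes to 34.8 kcal/mol and, for the low modes again, a barrier in free energy (low modes after Grimme, 1 M) above the separated molecules at ωB97M-V/def2-TZVP//B3LYP-D3(BJ)/def2-SVP in the gas phase that comes to 35.8 kcal/mol.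

So far every count began at the separated molecules. Where else can a count begin? The two partners also form a complex, a minimum at the reactant end of the path. From that complex the calculation finds a barrier in electronic energy above the complex of the two partners at ωB97M-V/def2-TZVP//B3LYP-D3(BJ)/def2-SVP in the gas phase that comes to 29.4 kcal/mol. The same saddle point also stands at a barrier in free energy (harmonic, 1 atm) above the complex of the two partners at ωB97M-V/def2-TZVP//B3LYP-D3(BJ)/def2-SVP in the gas phase that comes to 31.9 kcal/mol.

How far apart do the two zeros lie? Counted from the complex of the two partners the barrier in electronic energy at B3LYP-D3(BJ)/def2-SVP in the gas phase is 8.3 kcal/mol higher than counted from the separated molecules. Keep basis-set superposition in mind: with a double-zeta basis, partners that sit close use each other's basis functions, so the complex and the saddle point both come out a few kcal/mol too low relative to the separated molecules.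

Where does the step lead? The path ends with a -17.3 kcal/mol reaction energy in electronic energy between the minima at the two ends of the path at ωB97M-V/def2-TZVP//B3LYP-D3(BJ)/def2-SVP in the gas phase. The step also has a -12.1 kcal/mol reaction energy in electronic energy between the minima at the two ends of the path at B3LYP-D3(BJ)/def2-SVP in the gas phase.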